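Notes on one step, reactant on the left and the two products on the right: `CO[C:1]1=[C:4](c2ccncc2)[CH2:2][O:7][C:3](=O)[CH2:5]1>>CO[C:1]([C:4](c1ccncc1)=[CH2:2])=[CH2:5].O=[C:3]=[O:7]`.

The forecaster's first thought on seeing these structures: a ring that should open at C2-O7 and C5-C3 at once, with no bond forming between the fragments. The step drawn here, read from left to right, is a retro-hetero-Diels-Alder loss of carbon dioxide from a 3,6-dihydro-2-pyranone to a diene.

Let me walk the ring as drawn. The reactant holds one six-membered ring besides the pyridyl ring. C1 bears the methoxy group and is double-bonded to C4, which bears the pyridyl ring. C4 is joined to the methylene carbon C2, C2 to O7, and O7 to the carbonyl carbon C3. C3 is joined to the methylene carbon C5, and C5 links back to C1. Two bonds break: C5-C3 and C2-O7. In the drawn product C5-C1 rises to a double bond and C4-C2 rises to a double bond, while C1-C4 drops to a single bond. In the small molecule O7-C3 rises to a double bond, and C3 keeps its carbonyl oxygen.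

The forecaster argued that the two breaking bonds should be unequally advanced. To the forecaster, stretching the allylic C2-O7 bond would place positive charge on C2. That charge should spread through C4 onto C1, where the methoxy group would donate strongly. The forecaster expected the departing fragment around C3 to accept negative charge well. It concluded that C2-O7 would be clearly longer than C5-C3 at the transition state, and that the carbon-carbon bond would keep much of its bonding. The forecaster reasoned that the donor substitution and the zwitterionic character of the path would take a little off the barrier. The forecaster judged the transition state to be central, with the diene largely formed and C5-C3 still partly intact.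

Three questions to carry forward: how long are the two breaking bonds at the saddle point, how far has each one changed, and how high is the climb?

On the shape of the path, the path has a single stage, and the saddle point has a single imaginary frequency of 369i cm-1. Turning to the motion in that mode, of the stretching of the two breaking bonds in the imaginary mode, C2-O7 makes up 70%.

For the carbon-carbon bond, the optimised structures have C5-C3 measuring 1.52 Å at the reactant end of the path and C5-C3 measuring 1.69 Å at the transition state. The forecast of 1.95 Å for C5-C3 is 0.26 Å longer than the calculated value.

On the oxygen side, the path runs through C2-O7 measuring 1.43 Å at the reactant end of the path and C2-O7 measuring 2.21 Å at the transition state. The forecast of 2.30 Å for C2-O7 is 0.09 Å longer than the calculated value and counts as a hit.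

Now the state of the bonds, where by bond order is meant the Wiberg bond order in the IAO basis, by charge the IAO charge, at B3LYP-D3(BJ)/def2-SVP. The saddle point carries a C5-C3 bond order of 0.71 at the transition state and a C2-O7 bond order of 0.27. Around the four carbons of the coming diene, the calculation has a C5-C1 bond order of 1.17, a C4-C2 bond order of 1.50 and a C1-C4 bond order of 1.27. In the leaving molecule there is an O7-C3 bond order of 1.48. C5-C3 has made 25% of its change in bond order, and C2-O7 has made 71% of its change in bond order. The two breaking bonds have made 48% of their change in bond order on average, with a synchronicity of 0.52 at the transition state. The blind forecast that the transition state would be central holds: the transition state is central.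

That leaves the energies. Convention for these notes: barriers are counted from the minimum at the reactant end of the path; unless something else is named they are given in free energy (harmonic, 1 M), in the gas phase, at ωB97X-D/def2-TZVP//B3LYP-D3(BJ)/def2-SVP. The step as a whole comes out with a -9.5 kcal/mol reaction energy in free energy (harmonic, 1 M) between the minima at the two ends of the path at ωB97X-D/def2-TZVP//B3LYP-D3(BJ)/def2-SVP in the gas phase. The climb to the saddle point comes out as a 33.1 kcal/mol barrier in free energy (harmonic, 1 M) above the minimum at the reactant end of the path at ωB97X-D/def2-TZVP//B3LYP-D3(BJ)/def2-SVP in the gas phase. The blind forecast of 32.0 kcal/mol for the barrier in free energy (harmonic, 1 M) above the minimum at the reactant end of the path at ωB97X-D/def2-TZVP//B3LYP-D3(BJ)/def2-SVP in the gas phase lies 1.1 kcal/mol under the calculated value and counts as a hit.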